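Notes to self on the methoxy shift `C/C=[C:8](\[O:7]C)[CH:1]=[CH2:3]>>CC=[C:8]=[CH:1][CH2:3][O:7]C`. What the forecaster could see: the two drawn structures, the list of bonds that change, the method and the medium. What it could not see: any energy, any length, any bond order from the calculation.

Reading the drawing myself. In `C/C=[C:8](\[O:7]C)[CH:1]=[CH2:3]` the methoxy oxygen O7 sits on C8, and C8 carries the vinyl group made of C1 and C3. In `CC=[C:8]=[CH:1][CH2:3][O:7]C` the oxygen sits on C3. C3-O7 forms. O7-C8 breaks. C3-C1 drops to a single bond and C1-C8 rises to a double bond. The reacting atoms C8, C1, C3 and O7 make a ring of four atoms at the transition state. The methyl group on O7 and the methyl group at the other end of the chain keep their places in both drawings.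

Now the forecast, retold. The forecaster pictured the oxygen bridging both carbon ends across C1 in a small cyclic arrangement. It reasoned that a shift of this kind would lack good orbital overlap, so that the barrier should be high. The forecaster thought the oxygen lone pairs would soften the cost by keeping the migrating group partly bonded to both ends. It reasoned that splitting into ions would cost even more in the gas phase. On the energy balance the forecaster argued that the conjugated starting diene should be the better stabilised side, and it expected the cumulated product to lie above it. The forecaster concluded that this should push the transition state toward the product side. It expected both changing bonds to be long there, with the forming one somewhat shorter than the breaking one.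

On to the calculation, geometry to begin with. The path runs in one stage. The saddle point has a single imaginary frequency of 679i cm-1. The optimised structure there shows a C3-O7 distance of 2.01 Å at the transition state. For this bond, the forecast of 2.05 Å for C3-O7 was 0.04 Å too long, which counts as a hit. At the same point the oxygen's old bond appears as an O7-C8 distance of 2.01 Å. The forecast of 2.15 Å for O7-C8 was 0.14 Å too long, which counts as a hit.

Next question: how far along are the bonds? A convention is needed here: bond orders are Wiberg bond orders in the IAO basis and charges are IAO charges. The analysis gives C3-O7 with a bond order of 0.46 at the transition state and O7-C8 with a bond order of 0.41. In terms of progress, C3-O7 has made 46% of its change in bond order, and O7-C8 has made 59% of its change in bond order. On average the two forming and breaking bonds stand at 53% of their change in bond order. As to where the saddle point lies on the path, the blind forecast that the transition state would be late does not hold: this is a central transition state.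

Finally the height of the climb. The convention for energies: barriers are counted from the minimum at the reactant end of the path; unless something else is named they are given in electronic energy, in the gas phase, at B3LYP-D3(BJ)/def2-SVP. Between the two ends the calculation finds a reaction energy of 18.3 kcal/mol in electronic energy between the minima at the two ends of the path at B3LYP-D3(BJ)/def2-SVP in the gas phase. The saddle point stands for a barrier in electronic energy above the minimum at the reactant end of the path at B3LYP-D3(BJ)/def2-SVP in the gas phase that comes to 80.6 kcal/mol. Set against that number, the blind forecast of 46.0 kcal/mol for the barrier in electronic energy above the minimum at the reactant end of the path at B3LYP-D3(BJ)/def2-SVP in the gas phase was 34.6 kcal/mol too low.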